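Student: In `CS(=O)(=O)[N:4]=[N+:6]=[N-:9].CCCC[C:5]#[CH:2]>>CCCC[c:5]1[n:4](S(C)(=O)=O)[n:6][n:9][cH:2]1`, what does the transition state look like, and how high is the barrier?

Tutor: Let us begin with what sits on the reacting atoms. N4 bears the methanesulfonyl group and is joined to N6, which is joined to the terminal N9. As drawn, N6 has the formal positive charge and N9 the formal negative charge. On the other molecule, C5 bears the butyl chain, and C2, at the end of the triple bond, bears one hydrogen.

The step drawn here, read from left to right, is a 1,3-dipolar cycloaddition of an azide to an alkyne.

Partner A is `CS(=O)(=O)[N:4]=[N+:6]=[N-:9]`, which bears N4, N6 and N9, and partner B is `[CH:2]#[C:5]CCCC`, which bears C2 and C5. Two bonds form, N4-C5 and N9-C2. The product is a five-membered ring of three nitrogens and two carbons, with the butyl chain and the sulfonyl group on neighbouring ring atoms.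

Now let me tell you what a forecaster expected from the drawing alone. The forecaster reasoned that the sulfonyl group would drain electron density from the azide. It reasoned that N9 would then be the most electrophilic end of the azide. The forecaster expected C2 to carry the larger share of the donating orbital and to be the open position. That pairing should be preferred, so N9-C2 should be further along than N4-C5 at the transition state. The forecaster expected N4-C5 to stay clearly longer, with the sulfonyl group on N4 and the butyl chain on C5 in its way. It expected the sulfonyl group to ease the barrier. The loss of rotational freedom in the cyclic transition state should push it back up.

Now for the transition state itself. The optimised structure has 2.31 Å for N4-C5 and 2.09 Å for N9-C2 at the transition state. On the distance at the butyl end, the forecast of 2.34 Å for N4-C5 is 0.03 Å longer than the calculated value and counts as a hit. The forecast of 2.14 Å for N9-C2 is 0.05 Å longer than the calculated value and counts as a hit.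

Next we ask how far each bond has come. By bond order is meant the Wiberg bond order in the IAO basis, by charge the IAO charge, at B3LYP-D3(BJ)/def2-SVP. N4-C5 has made 17% of its change in bond order at the transition state, and N9-C2 has made 26% of its change in bond order. The blind forecast that N9-C2 would be further along than N4-C5 at the transition state has the numbers leaning in its favour: they put N9-C2 ahead, though not by enough on every measure for a firm call. On average the two forming bonds stand at 21% of their change in bond order at the transition state. This is an early transition state, and the path runs in one stage.

Which partner gives electrons? Partner B has given up 0.12 e of charge at the transition state, and partner A has taken up 0.12 e of charge at the transition state. For the frontier orbitals, the gap from the HOMO of partner B to the LUMO of partner A at B3LYP-D3(BJ)/def2-SVP, 5.2 eV, is smaller than the gap from the HOMO of partner A to the LUMO of partner B at B3LYP-D3(BJ)/def2-SVP, 9.2 eV.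

What does it cost to bend each partner into shape? Unless something else is named, an energy here is an enthalpy at ωB97M-V/def2-TZVP on geometries from B3LYP-D3(BJ)/def2-SVP in the gas phase and a barrier is counted from the complex of the two partners. For the bending, the electronic distortion energy of partner B at B3LYP-D3(BJ)/def2-SVP in the gas phase, 7.7 kcal/mol, is smaller than that of partner A, 23.3 kcal/mol. Against that cost stands an electronic interaction energy of -20.5 kcal/mol between the two distorted partners at the transition state at B3LYP-D3(BJ)/def2-SVP in the gas phase.

So how high is the climb? The calculation gives a barrier of 22.0 kcal/mol in enthalpy above the complex of the two partners at ωB97M-V/def2-TZVP//B3LYP-D3(BJ)/def2-SVP in the gas phase. The blind forecast of 20.5 kcal/mol for the barrier in enthalpy above the complex of the two partners at ωB97M-V/def2-TZVP//B3LYP-D3(BJ)/def2-SVP in the gas phase lies 1.5 kcal/mol under the calculated value and counts as a hit.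

That leaves the question of where the step ends, and the path closes with a reaction energy of -58.2 kcal/mol in enthalpy between the minima at the two ends of the path at ωB97M-V/def2-TZVP//B3LYP-D3(BJ)/def2-SVP in the gas phase.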